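Which bonds have to be made and broken in `CC[CH2:3][C:7](C)(C)[N+:8](=[O:1])[O-:4]>>CC[CH:3]=[C:7](C)C.[N:8](=[O:1])[OH:4]`?

The step drawn here, read from left to right, is a five-centre loss of nitrous acid from a nitroalkane.

One bond forms and two break. H3-O4 is the new bond, while H3-C3 and C7-N8 are lost. C3-C7 rises to a double bond.

What is the starting molecule? It is the neutral nitroalkane `CC[CH2:3][C:7](C)(C)[N+:8](=[O:1])[O-:4]`, and its nitro group stands on C7.

What sits at the two reacting carbons? C7 is a tertiary carbon: it bears two methyl groups, C3 and N8, and it has no hydrogen. C3 is a methylene carbon: it bears an ethyl group, C7 and two hydrogens, and H3 is the one of these two that moves.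

What sits at the nitrogen? N8 carries a formal positive charge and O4 a formal negative charge. As drawn, N8-O1 is a double bond and N8-O4 a single bond, and the drawing of the product keeps both of them that way.

How are the atoms that lose or gain a bond linked in the reactant? They form a path of five atoms: H3 on C3, C3 on C7, C7 on N8, N8 on O4. H3 and O4 stand at its two ends, with no bond between them.

What comes out? Two neutral molecules: the alkene `CC[CH:3]=[C:7](C)C`, with its new double bond between C3 and C7, and nitrous acid `[O:1]=[N:8][OH:4]`, in which O4 now bears the former H3 and neither N8 nor O4 has a formal charge.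

The geometries come from B3LYP-D3(BJ)/def2-SVP; the barriers, electronic energies in the gas phase, count from the reactant at its lowest located minimum. Between B3LYP-D3(BJ)/def2-SVP and B3LYP-D3(BJ)/def2-TZVP this step's barrier moves by -2.1 kcal/mol: from 43.1 kcal/mol to 41.0 kcal/mol. Its class, 37 steps computed alike, has a median of -1.2 kcal/mol for that change, with eight of ten from -2.1 kcal/mol to -0.6 kcal/mol: this step lies at the lower edge of that span. What to allow for on a next step of this class computed alike: 0.9 kcal/mol around the barrier at B3LYP-D3(BJ)/def2-SVP with the class's median added, as in eight of ten or more of these steps. For this step too the sum came within the allowance: 41.9 kcal/mol, 0.9 kcal/mol from its barrier at B3LYP-D3(BJ)/def2-TZVP; taken as it is, the barrier at B3LYP-D3(BJ)/def2-SVP misses that at B3LYP-D3(BJ)/def2-TZVP by 2.1 kcal/mol; this step is one of the 37 steps counted.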